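`C[OH:3].[H]/N=[CH:8]/[C:5](=C)N(C)C`

C5-H3 forms, C8-O3 forms, O3-H3 breaks and C8-C5 breaks in the reaction as drawn: `C[OH:3].[H]/N=[CH:8]/[C:5](=C)N(C)C>>C=[CH:5]N(C)C.[H]/N=[CH:8]/[O:3]C`. In this step, as in every member of its class, a carbon-hydrogen bond forms, a carbon-oxygen bond forms, a carbon-carbon bond breaks and a hydrogen-oxygen bond breaks; the members are steps that start from two molecules, all from a public data set and recomputed here. Membership goes by the changing bonds and by which of them share an atom, not by what else the molecules bear; the largest member has 10 non-hydrogen atoms. One molecule is methanol, `C[OH:3]`, in which O3 bears a methyl group and H3. The other, `[H]/N=[CH:8]/[C:5](=C)N(C)C`, links two carbons through the single bond C8-C5. C8 bears one hydrogen and a double bond to a nitrogen, and that nitrogen bears a hydrogen of its own. C5 bears a double bond to a terminal methylene carbon and a dimethylamino group, in which the nitrogen carries two methyl groups. The two fragments of methanol pass to the two carbons: H3 to C5, and O3 with its methyl group to C8. The reacting atoms O3, H3, C5 and C8 make up a ring of four atoms at the saddle point. Two molecules result: `C=[CH:5]N(C)C`, in which C5 bears the former H3 in the place of C8, and `[H]/N=[CH:8]/[O:3]C`, in which C8 bears O3 in the place of C5, with the methyl group on O3. One level throughout, B3LYP-D3(BJ)/def2-SVP, gas phase, geometries and harmonic frequencies included; in this class two molecules meet at the saddle point; each barrier is taken from the separated molecules. To the electronic barrier is added the change in zero-point energy, the energy that a molecule's vibrations keep even at absolute zero. This step's barrier goes from 71.8 kcal/mol in electronic energy to 68.3 kcal/mol with zero-point energy: by -3.5 kcal/mol. Four in five of 66 counted steps of the class show a correction from -4.1 kcal/mol to -1.3 kcal/mol, median -3.2 kcal/mol; this step's correction lies inside that range. Taking 3.2 kcal/mol off the electronic barrier of each of these steps gave the one with zero-point energy to within 1.9 kcal/mol in at least four cases in five: the margin to keep. Here: 68.6 kcal/mol with the median correction, 68.3 kcal/mol by the calculation: 0.3 kcal/mol apart, inside the margin. This step's electronic barrier is better taken from ωB97M-V/def2-TZVP, which on the same geometries gives 79.4 kcal/mol.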